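Student: In `Cl[C:7]#[N+:6][O-:4].C=CC(=O)OC[CH:1]=[CH2:3]>>C=CC(=O)OC[C@H:1]1[O:4][N:6]=[C:7](Cl)[CH2:3]1`, which bonds have to change, and how high is the barrier on the way there?

Tutor: Two bonds have to be made: C7-C3 and O4-C1. Two others change their drawn order: C7-N6 drops to a double bond and C3-C1 drops to a single bond. Nothing in the drawing comes apart, so no atom leaves, and every atom of both reactants is found again in the product.

Now take each partner in turn. In `Cl[C:7]#[N+:6][O-:4]`, chlorine sits on C7, C7 is triply bonded to N6, and N6 is bonded to O4. As drawn, N6 bears a formal positive charge and O4 a formal negative one. C7 and O4 are the two ends of this three-atom unit, and both new bonds start from those ends.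

The other partner, `C=CC(=O)OC[CH:1]=[CH2:3]`, has two carbon-carbon double bonds. One belongs to the acrylate part of the ester. The other is C3-C1, in the allyl part, and a methylene group links it to the ester oxygen. C1 is the inner carbon, with one hydrogen and that methylene group on it. C3 is the outer carbon, with two hydrogens. The acrylate double bond carries no label and stands unchanged in the product.

The product tells us which end goes where: C3 binds C7, and O4 binds C1. A three-atom unit and a two-atom unit are thus joined at both ends. As drawn, the product has a ring of five atoms, running C1, O4, N6, C7, C3 and back to C1. N6 and C7 share a double bond, chlorine remains on C7, and C3 is now a ring methylene. C1 is a stereocentre that holds the side chain with the acrylate ester. In the product as drawn, N6 and O4 bear no formal charge. At the transition state, the reacting atoms form a ring of five atoms. How high that saddle point stands is a matter for the calculation.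

Energies are electronic, at B3LYP-D3(BJ)/def2-SVP; the barrier is counted from the complex of the two partners; each number in a solvent rests on single points at the gas-phase geometries and is set against the gas phase; 0.5 kcal/mol or less counts as about the same. The calculation gives this step a barrier of 9.6 kcal/mol in the gas phase. For acetonitrile, the conductor-like model leaves the barrier unchanged to the tenth of a kcal/mol; SMD lowers it by 0.5 kcal/mol: both count as about the same as in the gas phase. For toluene, the conductor-like model leaves the barrier unchanged to the tenth of a kcal/mol; SMD lowers it by 0.1 kcal/mol: both count as about the same as in the gas phase. Acetonitrile and toluene leave the barrier about where the other does, 0.0 kcal/mol apart, both in the conductor-like model. Charges are IAO charges. The labelled atoms are C7, N6 and O4 of the chlorine-bearing chain and C1 and C3 of the allyl double bond; at them C7-C3 and O4-C1 form as new bonds, C7-N6 drops to a double bond and C3-C1 drops to a single bond. Signs aside, the labelled atoms bear 0.20 e less charge at the transition state than at the reactant end of the path. Of every 100 steps computed alike whose labelled atoms bear over 0.10 e less charge, signs aside, at the transition state, acetonitrile in the conductor-like model lowers the barrier in 31, leaves it about the same in 36 and raises it in 33: this step is one of the 36 with about the same barrier; in SMD acetonitrile leaves this step's barrier about the same.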